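A: In `CC(C)(C)O[C:1]1=[CH:4][O:6][C:3]1(C)C>>CC(C)(C)O[C:1]([CH:4]=[O:6])=[C:3](C)C` one bond has to break, O6-C3. No bond forms between atoms that were apart.

B: What else changes in the drawing?

A: C4-C1 drops to a single bond. O6-C4 rises to a double bond, and C1-C3 rises to a double bond.

B: And what surrounds those atoms?

A: The reactant holds a ring of four atoms. Its members are C1, C4, O6 and C3. C1 carries the tert-butoxy group, C3 carries two methyl groups and C4 carries one hydrogen. Each of these groups stays on its carbon in the product.

A: As drawn, from left to right, this step is a four-electron ring opening of a 2H-oxete.

B: Then the open questions are plain. How high is the saddle point? From which zero is it counted? How far does the figure move when the energy method or the surroundings change?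

A: We need a convention for the count. Unless something else is named, barriers are counted from the reactant at its lowest located minimum and given in electronic energy, in the gas phase, at ωB97M-V/def2-TZVP//B3LYP-D3(BJ)/def2-SVP.

B: So what is the height?

A: The calculation gives a barrier of 30.4 kcal/mol in electronic energy above the reactant at its lowest located minimum at ωB97M-V/def2-TZVP//B3LYP-D3(BJ)/def2-SVP in the gas phase.

B: There is one molecule here, with no partners to separate. Can the count start anywhere else?

A: It can start at the minimum at the end of the path, and from there the calculation has a barrier of 30.4 kcal/mol in electronic energy above the minimum at the reactant end of the path at ωB97M-V/def2-TZVP//B3LYP-D3(BJ)/def2-SVP in the gas phase.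

B: Now hold the structures still and change the method.

A: In the calculation, keeping the structures of the saddle point and of the minima on both sides as B3LYP-D3(BJ)/def2-SVP gave them, the barrier in electronic energy above the reactant at its lowest located minimum in the gas phase is 26.2 kcal/mol at B3LYP-D3(BJ)/def2-SVP, 26.6 kcal/mol at B3LYP/6-31G(d), 24.4 kcal/mol at B3LYP-D3(BJ)/def2-TZVP, 33.4 kcal/mol at M06-2X/6-31G(d) and 30.4 kcal/mol at ωB97M-V/def2-TZVP.

B: Take each one against the method that supplied the geometries.

A: There are three direct comparisons. From B3LYP-D3(BJ)/def2-SVP to B3LYP/6-31G(d)//B3LYP-D3(BJ)/def2-SVP the barrier, counted from the reactant at its lowest located minimum, moves by 0.4 kcal/mol: the two values count as about the same; both barriers are in electronic energy in the gas phase. For the second comparison, from B3LYP-D3(BJ)/def2-SVP to B3LYP-D3(BJ)/def2-TZVP//B3LYP-D3(BJ)/def2-SVP the barrier, counted from the reactant at its lowest located minimum, falls by 1.8 kcal/mol; both barriers are in electronic energy in the gas phase. For the third, from B3LYP-D3(BJ)/def2-SVP to M06-2X/6-31G(d)//B3LYP-D3(BJ)/def2-SVP the barrier, counted from the reactant at its lowest located minimum, rises by 7.2 kcal/mol; both barriers are in electronic energy in the gas phase.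

B: What happens when a continuum surrounds the molecule?

A: The calculation has two solvents, each with two models. Going from the gas phase to a conductor-like polarizable continuum model of acetonitrile at B3LYP-D3(BJ)/def2-SVP, in electronic energy, lowers the barrier, counted from the reactant at its lowest located minimum, by 1.6 kcal/mol.

B: And the other model of that solvent?

A: Here, going from the gas phase to the SMD (solvation model based on density) continuum model of acetonitrile at B3LYP-D3(BJ)/def2-SVP, in electronic energy, lowers the barrier, counted from the reactant at its lowest located minimum, by 1.2 kcal/mol.

B: Now the remaining solvent.

A: With the one model, going from the gas phase to a conductor-like polarizable continuum model of toluene at B3LYP-D3(BJ)/def2-SVP, in electronic energy, moves the barrier, counted from the reactant at its lowest located minimum, by 0.8 kcal/mol: the two values count as about the same. With the other, going from the gas phase to the SMD (solvation model based on density) continuum model of toluene at B3LYP-D3(BJ)/def2-SVP, in electronic energy, moves the barrier, counted from the reactant at its lowest located minimum, by 0.6 kcal/mol: the two values count as about the same.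

B: Where does the step lead?

A: The step has a -26.7 kcal/mol reaction energy in electronic energy between the minima at the two ends of the path at B3LYP-D3(BJ)/def2-SVP in the gas phase. It also has a -21.9 kcal/mol reaction energy in electronic energy between the minima at the two ends of the path at ωB97M-V/def2-TZVP//B3LYP-D3(BJ)/def2-SVP in the gas phase.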